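Bonds to sort out in `C[C@@:2](O)([O:4]O)[CH2:5][NH2:9]>>C[C@:2](O)([NH2:9])[CH2:5][O:4]O`: C2-N9 and C5-O4 to make, C2-O4 and C5-N9 to break. What changes in this step is this: a carbon-nitrogen bond forms, a carbon-oxygen bond forms, a carbon-nitrogen bond breaks and a carbon-oxygen bond breaks; the class of this step holds steps that start from one molecule, taken from two public data sets and computed anew, that share one pattern of such changes with it. Of a structure only the changing bonds, and which of them have an atom in common, decide on membership; 9 non-hydrogen atoms is the largest member's size.

The reactant: a single neutral open-chain molecule with seven non-hydrogen atoms. C2 carries four groups: a methyl group, a hydroxyl group, a hydroperoxy group attached through O4, and the methylene carbon C5. C2 is a stereocentre with no hydrogen. O4 is bonded to C2 and to the terminal oxygen, which bears a hydrogen. C5 has two hydrogens, and its remaining bonds go to C2 and to N9. N9 is a primary amino nitrogen with two hydrogens. Worth noting for later: no atom in the drawing bears a formal charge, and the drawing has no multiple bond. Each changing bond joins a carbon to a heteroatom. At the saddle point these reacting atoms form a ring of four atoms. New in the product are the bonds C2-N9 and C5-O4: C2 now bears an amino and a hydroxyl group, and C5 the hydroperoxy group through O4.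

In this class one molecule passes through the saddle point; level, geometries and harmonic frequencies: B3LYP-D3(BJ)/def2-SVP; an ideal gas, 298.15 K, 1 atm; barriers count from the minimum at the reactant end of the path. Zero-point energy, thermal enthalpy and entropy all change on the way up; the first two changes, and minus the temperature times the third, make the electronic barrier a free energy of activation. The electronic barrier of this step, 85.9 kcal/mol, becomes 81.7 kcal/mol in free energy: the correction amounts to -4.2 kcal/mol. Taken alone the entropy term amounts to -1.0 kcal/mol; with one molecule, translation is kept and rotation nearly so, and what changes is vibration. Four in five of 104 counted steps of the class show a correction from -5.5 kcal/mol to -2.4 kcal/mol, median -4.1 kcal/mol; this step's correction lies inside that range. To estimate a further step of this class, take 4.1 kcal/mol off its electronic barrier and expect to be within 1.7 kcal/mol, as for at least four in five counted steps. What the median correction gives here, 81.8 kcal/mol, misses the computed 81.7 kcal/mol by 0.1 kcal/mol: inside the margin.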